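`COC(=O)[C:5](C#N)=[N+:1]=[N-:4].C[C:6]#[C:7]Br>>COC(=O)[C@:5]1(C#N)[N:1]=[N:4][C:7](Br)=[C:6]1C`

`C=C[C:5](C(=O)OC)=[N+:1]=[N-:4].C[C:6]#[C:7]Br>>C=C[C@@:5]1(C(=O)OC)[N:1]=[N:4][C:7](Br)=[C:6]1C`

The pair shown is made of two reactions of a single class: each time, from left to right as drawn, a 1,3-dipolar cycloaddition of a diazo compound to an alkyne.

Both reactions use the same alkyne, with a methyl group on C6 and a bromine on C7, and both use a diazo compound whose carbon C5 carries a methyl ester group. On the left-hand side of each reaction stand these two separate molecules: the alkyne, and the diazo compound with its chain C5, N1, N4, drawn with a positive charge on N1 and a negative charge on N4. On the right-hand side stands one neutral molecule, a five-membered ring of C5, N1, N4, C7 and C6. The right-hand side has two bonds that the left-hand side lacks: C5-C6 forms and N4-C7 forms. No bond is gone altogether as drawn. C5-N1 drops to a single bond, and C6-C7, a triple bond on the left, is a double bond on the right. The one group changed is on C5: a cyano group in the cyano member, a vinyl group in the vinyl member. On both sides of each reaction that group sits directly on C5, an atom whose bonds change: on the left on the diazo carbon, on the right on the ring carbon beside N1 and C6.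

The reaction energies compared are electronic ones, from the single level B3LYP-D3(BJ)/def2-SVP; lower means further towards the negative; at 1.0 kcal/mol or less apart, two reaction energies are too close to call; reactants and products keep their gas-phase structures, and the solvent model is applied to these in a single-point calculation; a reaction energy is, for both members, the difference between the separate, relaxed molecules of the two sides, left-hand side subtracted from right-hand side.

In the gas phase, -43.1 kcal/mol is computed as the reaction energy of the cyano member, -42.9 kcal/mol as that of the vinyl member; neither is named as the lower, since 0.2 kcal/mol is too close to call.

The cyano member's reaction energy in a conductor-like polarizable continuum model of acetonitrile amounts to -42.3 kcal/mol, the vinyl member's to -44.1 kcal/mol; the two differ by 1.8 kcal/mol, with the vinyl member the lower.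

The difference, the vinyl member's reaction energy less the cyano member's, is itself a reaction energy: that of a formal exchange, the vinyl member's reaction run forwards and the cyano member's run backwards.

Between the gas phase and the conductor-like model of acetonitrile the shifts in reaction energy are +0.8 kcal/mol for the cyano member, -1.2 kcal/mol for the vinyl member; with its sign, the difference is +0.2 kcal/mol before and -1.8 kcal/mol after the change, 2.0 kcal/mol apart.

For this class the count runs over 329 pairs, which draw on 315 reactions: a pair's difference changes by a median of 0.6 kcal/mol, against 1.0 kcal/mol for a reaction energy alone, both as sizes; in eight pairs out of ten the change is 1.6 kcal/mol or less; 261 pairs can be ranked in the gas phase, and in the conductor-like model of acetonitrile the ranking is unchanged in 227, reversed in none and lost, as too close, in 34; this pair is one of the pairs counted for the class.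

For one more pair from the class, take the difference as it stands in the gas phase and use that value in the conductor-like model of acetonitrile: eight pairs out of ten stay within 1.6 kcal/mol; the ranking is kept in 227 of 261 ranked pairs; for a single reaction energy the median shift is 1.0 kcal/mol: above a difference's 0.6 kcal/mol, yet under twice that; agreement between the two settings is counted; the accuracy of the continuum model is a separate matter.

For this pair the rule is off by 2.0 kcal/mol, a miss outside the 1.6 kcal/mol that covers eight pairs in ten; in the gas phase no lower member can be named, while in the conductor-like model of acetonitrile the vinyl member lies lower.

How often such an estimate holds was counted on some computed cases of the class; for further cases it may hold less often.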